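`Clc1cc(Cl)c[n:4]c1.C[C:9]1(C(F)(F)F)[O:3][O:1]1`

Take three bonds, N4-O3, O3-O1 and O3-C9, and find them in the reaction as drawn: `Clc1cc(Cl)c[n:4]c1.C[C:9]1(C(F)(F)F)[O:3][O:1]1>>Clc1cc(Cl)c[n+:4]([O-:3])c1.C[C:9](C(F)(F)F)=[O:1]`. The step drawn here, read from left to right, is an oxidation of a pyridine at nitrogen to its N-oxide by a dioxirane.

Which of the three do you have to make? N4-O3 is the new bond, and it joins the two reactant molecules. Which do you have to break? O3-O1 and O3-C9, the two bonds that O3 has in the reactant.

Now look at each molecule in turn. The pyridine, `Clc1c[n:4]cc(Cl)c1`, is a six-membered ring with a single nitrogen, N4. Chlorine stands on two ring carbons, and each of these is separated from N4 by one ring carbon bearing hydrogen. As drawn, N4 carries no substituent and no formal charge.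

What does the other partner look like? The dioxirane, `C[C:9]1(C(F)(F)F)[O:3][O:1]1`, is a three-membered ring of one carbon and two oxygens. Its carbon, C9, bears a methyl group and a trifluoromethyl group.

And what is new on the right-hand side? In `[O-:3][n+:4]1cc(Cl)cc(Cl)c1`, N4 bears O3, with a formal plus charge on N4 and a formal minus charge on O3. In `C[C:9](=[O:1])C(F)(F)F`, the three-membered ring is gone and O1-C9 rises to a double bond, which makes this partner a ketone.

Geometries from B3LYP-D3(BJ)/def2-SVP; on them electronic energies in the gas phase, barriers from the separated molecules. This step's barrier is 5.4 kcal/mol at B3LYP-D3(BJ)/def2-SVP and 7.3 kcal/mol at B3LYP-D3(BJ)/def2-TZVP: it moves by +1.9 kcal/mol. The median move among 33 steps of its class computed alike is +0.9 kcal/mol; between +0.2 kcal/mol and +2.2 kcal/mol fall eight of ten moves: this step lies inside that span. In size the class's median move, +0.9 kcal/mol, stays under the allowance, so the allowance matters more; the barrier at B3LYP-D3(BJ)/def2-TZVP of a next step computed alike is estimated by its barrier at B3LYP-D3(BJ)/def2-SVP with the class's median added, give or take 1.3 kcal/mol: for eight of ten or more of the counted steps the allowance was enough. This step's own barriers, 5.4 kcal/mol at B3LYP-D3(BJ)/def2-SVP and 7.3 kcal/mol at B3LYP-D3(BJ)/def2-TZVP, differ by 1.9 kcal/mol; the median puts the sum at 6.3 kcal/mol, a distance of 1.0 kcal/mol: within the allowance. This step is one of the 33 steps counted.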